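I start with what is drawn. The bromo member is `Br[C:5]([CH:1]=[CH2:6])=[CH2:2].FC(F)[CH:8]=[O:3]>>FC(F)[C@@H:8]1[CH2:6][CH:1]=[C:5](Br)[CH2:2][O:3]1`. The 4-fluorophenyl member swaps the bromine for an aryl ring in the diene `[CH2:6]=[CH:1][C:5](=[CH2:2])c1ccc(F)cc1`, and the aldehyde `[O:3]=[CH:8]C(F)F` stays as it is. The varied group sits on C5. No new bond ends on C5, but C5 is joined directly to C2, and C2 is a reacting atom. The difluoromethyl group sits on C8, another atom that takes a new bond from outside its own molecule. I count two forming bonds: C6-C8 and C2-O3. The carbonyl bond C8-O3 drops to a single bond. C1-C5 rises to a double bond, while C1-C6 and C2-C5 drop to single bonds. The product ring has six atoms, one of them oxygen.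

So what should the swap at C5 do? The forecaster reasoned that positive charge would build on the allyl fragment over C1, C5 and C2. It pictured C5 as roughly a node of that charge. The forecaster thought the aryl ring would raise the diene's occupied pi orbital. Bromine should lower that orbital and offer only weak lone-pair donation. The forecaster judged that the aryl diene would be the better partner for this aldehyde. That node should limit the gain. The forecaster expected the 4-fluorophenyl member to have the lower barrier, and it guessed a figure for the gap.

The level is ωB97M-V/def2-TZVP//B3LYP-D3(BJ)/def2-SVP in the gas phase, the energies are given in electronic energy and a barrier is counted from the separated molecules, unless something else is named. On the direction of the effect, the blind forecast that the 4-fluorophenyl member would have the lower barrier holds: the barrier in electronic energy above the separated molecules at ωB97M-V/def2-TZVP//B3LYP-D3(BJ)/def2-SVP in the gas phase for the bromo member, 21.3 kcal/mol, is higher than that for the 4-fluorophenyl member, 19.1 kcal/mol. The blind forecast of 1.5 kcal/mol for the gap by which the 4-fluorophenyl member would lie below the other, both barriers taken in electronic energy above the separated molecules at ωB97M-V/def2-TZVP//B3LYP-D3(BJ)/def2-SVP in the gas phase, came out 0.7 kcal/mol too small, which counts as a hit. I fix the effect of the swap at C5 before I move on: the barrier in electronic energy above the separated molecules at ωB97M-V/def2-TZVP//B3LYP-D3(BJ)/def2-SVP in the gas phase of the 4-fluorophenyl member lies 2.2 kcal/mol below that of the bromo member.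

Now I look at each transition state. The bond beside the varied group is C2-O3. I ask about it, then about C6-C8. I also want to see how evenly the two bonds change. By bond order is meant the Wiberg bond order in the IAO basis, at B3LYP-D3(BJ)/def2-SVP. The two members are about the same in the C6-C8 distance, the C2-O3 distance, the mean share of their change in bond order that the two forming bonds have made and the synchronicity, all at the transition state. I place each saddle point on its path next: the transition state is early in both members.

Where does the step end? The reaction energy in electronic energy between the separate, relaxed molecules of the two sides at ωB97M-V/def2-TZVP//B3LYP-D3(BJ)/def2-SVP in the gas phase for the bromo member, -34.6 kcal/mol, and that for the 4-fluorophenyl member, -34.9 kcal/mol, are about the same.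

One check remains, with the method that produced the geometries: the barrier in electronic energy above the separated molecules at B3LYP-D3(BJ)/def2-SVP in the gas phase for the bromo member, 14.4 kcal/mol, is higher than that for the 4-fluorophenyl member, 11.7 kcal/mol.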